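Start with what is drawn. The imine `[CH2:5]=[N:1]CC` has an ethyl group on its nitrogen N1 and nothing but two hydrogens on its carbon C5, an open methylene end. The other partner is hydrazine, `NN`, two nitrogens joined by a single bond, each with two hydrogens. The labelled reaction is `CC[N:1]=[CH2:5].[NH2:7][NH2:9]>>CC[NH:1][CH3:5].[H]/[N:7]=[N:9]/[H]`. Hydrogen H7 leaves N7 and goes to C5, and hydrogen H9 leaves N9 and goes to N1. In bond terms, C5-H7 forms and N1-H9 forms, while N7-H7 breaks and N9-H9 breaks. In the drawn structures N9-N7 rises to a double bond and C5-N1 drops to a single bond. The products are the secondary amine `CC[NH:1][CH3:5]` and the diazene `[H]/[N:7]=[N:9]/[H]`. The six reacting atoms N1, C5, H7, N7, N9 and H9 close a ring at the transition state.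

What would one make of this without a computer? The forecaster reasoned that the two hydrogens differ in character. It thought that H9 would travel like a proton between two nitrogens, onto the lone pair of N1. It pictured H7 as carrying electron density with it to C5, and it expected that transfer to wait until N1 had been partly protonated. The forecaster concluded that N9-H9 would change before C5-H7, yet it expected no intermediate on the way and a path in one stage. The forecaster judged that both partners would have to distort and that making the carbon-hydrogen bond would be the costly part. It expected a transition state in the middle of the path.

Now the path itself, from the reactant end. Two conventions are needed: the level is B3LYP-D3(BJ)/def2-SVP in the gas phase and the energies are given in electronic energy, unless something else is named; a barrier is counted from the complex of the two partners, and charges are IAO charges and bond orders are Wiberg bond orders in the IAO basis. A good place to look at the two hydrogens while they still sit on hydrazine is a point on the climb: at 26% of the stretch of the path in which the bonds change the electronic energy at B3LYP-D3(BJ)/def2-SVP in the gas phase is 12.1 kcal/mol above the complex of the two partners, with C5-H7 at 1.86 Å (bond order 0.07), N1-H9 at 1.67 Å (0.12), N7-H7 at 1.05 Å (0.85), N9-H9 at 1.03 Å (0.80).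

Where is the top? The calculation gives a barrier of 30.6 kcal/mol in electronic energy above the complex of the two partners at B3LYP-D3(BJ)/def2-SVP in the gas phase. On the same geometries the second method gives a barrier of 41.5 kcal/mol in electronic energy above the complex of the two partners at ωB97M-V/def2-TZVP//B3LYP-D3(BJ)/def2-SVP in the gas phase. On the height: the blind forecast of 37.0 kcal/mol for the barrier in electronic energy above the complex of the two partners at B3LYP-D3(BJ)/def2-SVP in the gas phase came out 6.4 kcal/mol too high. On the position of the top, the transition state lies at 54% of the stretch of the path in which the bonds change, and the blind forecast that the transition state would be central holds: judged by how far the bond changes have come, the transition state is central.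

Which hydrogen is further on its way at that top? For the pair at the nitrogen end against the new bond to carbon, N9-H9 is further along than C5-H7 at the transition state. On the sequence along the whole path: the blind forecast that N9-H9 would change before C5-H7 along the path has the numbers leaning for it: they put N9-H9 ahead, though not by enough on every measure for a firm call. On the shape of the path: the forecast that the path would run in one stage holds: the path has a single stage.

What remains is to look at where the hydrogens stand near the product end, with the amine and the diazene still side by side: at 97% of the stretch of the path in which the bonds change the electronic energy at B3LYP-D3(BJ)/def2-SVP in the gas phase is 10.3 kcal/mol above the complex of the two partners, with C5-H7 at 1.12 Å (bond order 0.87), N1-H9 at 1.02 Å (0.85), N7-H7 at 1.90 Å (0.07), N9-H9 at 1.88 Å (0.07).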